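How close can someone come to this step's barrier and bond lengths from the structures alone?

The forecaster saw the structures of this reaction, `c1c(c(ccc1Cl)Cl)N(C1=CC(=O)[C@@H](C(OCC)=O)[C@@H](C1)C)[C:1](=[O:8])[O:4][C:3]([CH3:6])(C)C>>C1(=O)[C@@H](C(OCC)=O)[C@H](C)CC(=C1)N([C:1](=[O:4])[OH:8])c1cc(Cl)ccc1Cl.[CH2:6]=[C:3](C)C`, along with the bonds that change, and it saw no number from the calculation. As drawn, the step is a loss of isobutene from a tert-butyl carbamate. As drawn, O8-H6 forms while O4-C3 and C6-H6 break. C1-O8 turns into a single bond, and C1-O4 and C3-C6 each rise to a double bond.

The forecaster pictured O8 reaching across to H6 while O4-C3 breaks, all in one cyclic step. The forecaster argued that tertiary C3 could carry much positive charge, so the transition state should be ion-pair-like. O4-C3 should be largely broken in that structure, with a tert-butyl-cation-like fragment on a carboxylate-like group. H6 should sit between C6 and O8 and somewhat nearer the oxygen once the methyl group had become acidic.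

For the height of the barrier, the forecaster judged the nitrogen unusual for a carbamate. It reasoned that the dichlorophenyl ring and the conjugated vinyl group would draw the lone pair away from C1. That should make the departing group a better leaving group and help heterolysis. The forecaster thought the basicity of O8 should also be lowered, and that this would offset part of the gain. The forecaster concluded that the barrier would be slightly lower than for a simple tert-butyl carbamate.

Now for the calculation itself. OrbMol v2 (a neural network potential) yielded both energies and geometries. The potential was built to copy ωB97M-V with def2-TZVPD. A small network taught on like steps at the potential's target DFT level adjusted the electronic energies and left the geometries unchanged. Gas-phase free energy (1 atm, 298 K, low modes after Grimme) is meant, measured from the minimum at the start of the path. The overall balance of the step is an energy change of 7.3 kcal/mol between the minima at either end, the products lying together as one complex. The climb to the transition state comes out as a barrier of 33.9 kcal/mol. The blind forecast of 35.5 kcal/mol for the barrier ended up 1.6 kcal/mol too high. The barrier belongs to a single starting conformer.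

Next, the bonds themselves. Bond orders are Wiberg's, computed with GFN2-xTB. Around H6 the bonds show an O8-H6 bond order of 0.25 at the saddle and a C6-H6 bond order of 0.56, and the bond between O4 and C3 shows an O4-C3 bond order of 0.16. Around the carbonyl carbon stand a C1-O8 bond order of 1.38 and a C1-O4 bond order of 1.47. The departing fragment has a C3-C6 bond order of 1.36.

Now the distances. The bond from C6 to H6 shows C6-H6 measuring 1.09 Å at the start of the path and a C6-H6 distance of 1.24 Å in the transition state. For the pair O8 and H6, the product carries O8-H6 at 0.98 Å at the product end of the path, and the saddle point carries an O8-H6 distance of 1.44 Å at the transition state. The forecast of 1.30 Å for O8-H6 came out 0.14 Å too short. The guess that H6 would sit nearer the oxygen did not hold, as it is still nearer C6 at the saddle. That leaves the pair O4 and C3, where the reactant has O4-C3 of length 1.47 Å at the path's reactant end and the saddle point has an O4-C3 distance of 2.25 Å at the saddle point. The forecast of 2.35 Å for O4-C3 ended up 0.10 Å too long. The correction enters the electronic energy only, and the thermal terms are the potential's own.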